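Bonds to make and break, as drawn in `C[C@H]1[C@H]2[C@H](OC[C@@H]2C(=O)[C@@H](C)[C@@H](C)[OH:4])O[C@H]1C.Cn1cc[n+:3]([C:5](C)=O)c1.CC(C)[C:1](=O)[O-:7]>>C[C@H]1[C@H]2[C@H](OC[C@@H]2C(=O)[C@@H](C)[C@@H](C)[O:4][C:5](C)=O)O[C@H]1C.CC(C)[C:1](=O)[OH:7].Cn1cc[n:3]c1`: O4-C5 and H4-O7 form, C5-N3 and O4-H4 break. The change drawn is an acyl transfer from an acyl imidazolium ion to an alcohol, with a carboxylate taking the proton.

Reading the structures. C5 is the acetyl carbonyl carbon, bonded to N3 of the imidazolium ring, and that ring carries the formal positive charge. O4 is the hydroxyl oxygen of the substrate, on a secondary carbon with a methyl group. The neighbouring carbon bears a methyl group and the ketone carbonyl. On its other side the ketone joins a ring carbon of two fused five-membered rings, each with one ring oxygen. O7 is an oxygen of the isobutyrate, which carries the formal negative charge, and C1 is its carboxylate carbon. On the product side O4 carries the acetyl group, the former H4 sits on O7, and the imidazole ring is neutral.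

Open questions. How long is O4-C5 at the saddle point? Where does H4 sit between O4 and O7? What length does C5-N3 have there?

For the bonds that break, the optimised structure on the reactant side has C5-N3 measuring 1.45 Å at the reactant end of the path and O4-H4 at 0.99 Å at the reactant end. At the transition state the four drawn bonds stand at 1.87 Å for O4-C5 and 1.28 Å for H4-O7 and 1.52 Å for C5-N3 and 1.14 Å for O4-H4 in the transition structure.

Note to self: the bond orders are of Wiberg's kind, taken from GFN2-xTB. What are the bond orders in that same structure? The bonds that form show O4-C5 with a bond order of 0.40 at the transition state and H4-O7 with a bond order of 0.33. The bonds that break show C5-N3 with a bond order of 0.82 and O4-H4 with a bond order of 0.50. Inside the carboxylate, the computation returns C1-O7 with a bond order of 1.33.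

On the product side, the new bonds appear as O4-C5 at 1.35 Å at the path's product end and H4-O7 at 1.02 Å at the product end of the path.

Now the energies. Numbers mean gas-phase electronic energy, counted from the starting minimum; at the reactant end the molecules lie together as one complex. Coordinates and energies stem from a neural network potential named OrbMol v2. The potential mimics ωB97M-V/def2-TZVPD. Every electronic energy includes a correction from a small network trained on similar steps at the potential's target DFT level. How high is the saddle point? The computation yields a 16.7 kcal/mol barrier. And where does the step finish? Computed for the whole step, there is a reaction energy that comes to -19.1 kcal/mol between the path's two minima, where the products lie together as one complex. One arrangement and conformer of the partners was followed, and a lower one may exist. The electronic energies hold no zero-point energy, and a hydrogen moves in this step. Not drawn is a hydrogen bond at the end, from the former H4 to N3. The path ends with the imidazole off the carbon, and a shallow adduct in between cannot be ruled out at the reference level.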